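What has to be made and broken when these two molecules meet: `Brc1ccc([C:8]([CH:10]=[C:3]=[O:2])=[O:6])cc1.C[C:5]#[CH:9]>>C[c:5]1[o:6][c:8](-c2ccc(Br)cc2)[cH:10][c:3](=[O:2])[cH:9]1`?

As drawn, from left to right, this step is a [4+2] cycloaddition of an alpha-oxoketene with an alkyne to a 4H-pyran-4-one.

Two bonds form, O6-C5 and C3-C9, and none breaks. Start with the alpha-oxoketene `[O:2]=[C:3]=[CH:10][C:8](=[O:6])c1ccc(Br)cc1`, whose open chain runs through O6, C8, C10, C3 and O2. O6 is a ketone oxygen, double-bonded to C8, and C8 also carries a phenyl ring with a bromine para to the point of attachment. C10 bears one hydrogen and is double-bonded to C3, and C3 is in turn double-bonded to O2, which makes C3 the central carbon of the ketene. Now the alkyne `[CH:9]#[C:5]C`: its triple bond is C5-C9, with a methyl group on C5 and a hydrogen on C9. The bond O6-C5 ties the ketone oxygen to the methyl-bearing alkyne carbon, and the bond C3-C9 ties the central ketene carbon to the alkyne carbon that carries hydrogen. The remaining bonds of the chain rearrange as well. O6-C8 drops to a single bond, C10-C3 drops to a single bond, and C8-C10 rises to a double bond, while C5-C9 drops to a double bond. The product `C[c:5]1[cH:9][c:3](=[O:2])[cH:10][c:8](-c2ccc(Br)cc2)[o:6]1` has a six-membered ring with O6 as its one oxygen, flanked by C5 with the methyl group and C8 with the bromophenyl ring. C3 carries O2 as a carbonyl group and stands between C9 and C10, each with one hydrogen.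

As its zero a barrier has the separated molecules; the geometries are those optimised in the gas phase, and a solvent model enters by single-point energies on them; the level is B3LYP-D3(BJ)/def2-SVP throughout, and the kind of energy is electronic. This step's barrier stands at 12.0 kcal/mol in the gas phase and at 13.3 kcal/mol in a conductor-like polarizable continuum model of toluene: a change of +1.3 kcal/mol. In the class as counted, 277 steps, a median shift of +1.4 kcal/mol is found, and a span of +0.8 kcal/mol to +1.8 kcal/mol for eight of ten; this step belongs to those counted and lies within that span. Turning to a further step of this class, the barrier in the conductor-like model of toluene is estimated as the one in the gas phase plus 1.4 kcal/mol; the margin that goes with the estimate is 0.6 kcal/mol, the span's greatest distance from the median; the margin tells how well the one medium's barrier can stand in for the other's, nothing on the continuum model's accuracy. On the present step 12.0 kcal/mol plus 1.4 kcal/mol comes out at 13.4 kcal/mol; in the conductor-like model of toluene the calculation finds 13.3 kcal/mol; the gap, 0.1 kcal/mol, lies inside the margin; had nothing been added, 1.3 kcal/mol would lie between the two. With the geometries unchanged, a better level, ωB97M-V/def2-TZVP, gives this step a gas-phase barrier of 19.6 kcal/mol.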